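Let me look at the drawing: `CC[B:9](CC)[CH2:6]/[CH:5]=[CH:2]/c1ccco1>>CC[B:9](CC)[C@H:2](c1ccco1)[CH:5]=[CH2:6]`. The forecaster pictured boron bridging C6 and C2 during the shift. It pictured the empty orbital on boron taking up electrons from the double bond.

The step drawn here, read from left to right, is a 1,3-borotropic shift of an allylboron compound.

I read the left side atom by atom. B9 carries two ethyl groups and sits on C6, a methylene end. C6 is bonded to C5. C5 is double-bonded to C2. C2 carries the furan ring. That gives a chain of three carbons: C6, C5, C2.

Now the right side. B9 sits on C2. C2 still carries the furan ring and still has one hydrogen. C5 is double-bonded to C6, which is a terminal methylene. Boron keeps its two ethyl groups. The furan ring is drawn alike on both sides.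

I commit to the changes. B9-C2 forms. B9-C6 breaks. C5-C2 drops to a single bond. C6-C5 rises to a double bond. All of this happens in the same step.

Now I follow the forecaster's reasoning. The forecaster reasoned that the double bond of the reactant would gain from conjugation with the furan ring. It judged that the double bond of the product would be terminal and isolated. The forecaster concluded that this loss of conjugation would place the product above the reactant. It inferred that the transition state would be late. The forecaster expected a barrier above that of the unsubstituted parent shift. It argued that a late transition state should have its new bond more developed. B9-C2 should be the shorter of the two changing boron bonds at the transition state.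

Now I turn to the calculation. I need its convention before I touch any energy. The level is ωB97M-V/def2-TZVP//B3LYP-D3(BJ)/def2-SVP in the gas phase and the energies are given in electronic energy, unless something else is named; a barrier is counted from the reactant at its lowest located minimum.

How high is the climb? The calculation gives a 12.2 kcal/mol barrier in electronic energy above the reactant at its lowest located minimum at ωB97M-V/def2-TZVP//B3LYP-D3(BJ)/def2-SVP in the gas phase. The blind forecast of 17.0 kcal/mol for the barrier in electronic energy above the reactant at its lowest located minimum at ωB97M-V/def2-TZVP//B3LYP-D3(BJ)/def2-SVP in the gas phase came out 4.8 kcal/mol too high.

What sits at the top of that climb? The optimised structure has a single imaginary frequency of 250i cm-1. I ask which motion carries that mode. Of the stretching of the two forming and breaking bonds in the imaginary mode, B9-C2 makes up 20%. Of the stretching of the two forming and breaking bonds in the imaginary mode, B9-C6 makes up 80%.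

Now the bond that breaks. The path opens with B9-C6 measuring 1.59 Å at the reactant end of the path. Next comes B9-C6 measuring 1.98 Å at the transition state. The forecast of 2.30 Å for B9-C6 came out 0.32 Å too long.

Now the bond that forms. The structure at the top has B9-C2 measuring 1.75 Å. The forecast of 2.15 Å for B9-C2 came out 0.40 Å too long. The path closes with B9-C2 measuring 1.61 Å at the product end of the path.

Next I want the electrons. I fix my terms once. Bond orders are Wiberg bond orders in the IAO basis and charges are IAO charges, at B3LYP-D3(BJ)/def2-SVP.

I take the three atoms in turn. For boron I set B9 with a charge of 0.34 e at the reactant end of the path beside B9 with a charge of 0.20 e at the transition state. For the carbon that boron leaves I set C6 with a charge of -0.38 e at the reactant end of the path beside C6 with a charge of -0.29 e at the transition state. For the carbon that boron reaches I set C2 with a charge of -0.16 e at the reactant end of the path beside C2 with a charge of -0.20 e at the transition state.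

Then the bond orders. The two contacts of boron show B9-C2 with a bond order of 0.64 and B9-C6 with a bond order of 0.47. The carbon chain shows C6-C5 with a bond order of 1.40 and C5-C2 with a bond order of 1.14.

How far along is the step at its top? B9-C2 has made 69% of its change in bond order. B9-C6 has made 54% of its change in bond order. The two forming and breaking bonds have made 62% of their change in bond order on average. The blind forecast that the transition state would be late holds: the saddle point is late.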